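What barriers and transition states does the calculation give for the four ways in which these two molecules can join into a six-membered ring? In the diene `COC/[CH:1]=[CH:2]/[CH:9]=[CH2:7]`, a methoxymethyl group sits on C1, and C7 at the other terminus is a bare methylene end. C2 and C9 are the inner carbons of the diene. In the dienophile `C[C:5]([N+](=O)[O-])=[CH2:3]`, C5 carries both the nitro group and a methyl group, and C3 is a bare methylene end.

Two bonds form on every path, and the fork lies in which atoms meet. The meta pairing joins C7 to C5 and C1 to C3, as drawn in `COC/[CH:1]=[CH:2]/[CH:9]=[CH2:7].C[C:5]([N+](=O)[O-])=[CH2:3]>>COC[C@H:1]1[CH:2]=[CH:9][CH2:7][C@:5](C)([N+](=O)[O-])[CH2:3]1`. The ortho pairing joins C7 to C3 and C1 to C5, as drawn in `COC/[CH:1]=[CH:2]/[CH:9]=[CH2:7].C[C:5]([N+](=O)[O-])=[CH2:3]>>COC[C@@H:1]1[CH:2]=[CH:9][CH2:7][CH2:3][C@:5]1(C)[N+](=O)[O-]`. In the ring of each product, C9-C2 rises to a double bond, and C7-C9, C2-C1 and C3-C5 drop to single bonds. Each pairing comes as an endo and an exo path, named by the nitro group. The products are `COC[C@H]1C=CC[C@](C)([N+](=O)[O-])C1` for exo meta, `COC[C@@H]1C=CCC[C@]1(C)[N+](=O)[O-]` for endo ortho, `COC[C@@H]1C=CCC[C@@]1(C)[N+](=O)[O-]` for exo ortho and `COC[C@H]1C=CC[C@@](C)([N+](=O)[O-])C1` for endo meta.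

What order of barriers should one expect from these structures? The forecaster reasoned that the nitro group would polarize the dienophile and make C3 its more reactive end. The forecaster argued that the methoxymethyl group would leave C7 as the more nucleophilic end of the diene. The forecaster judged that the ortho pairing of C7 with C3 would have the polar match, and that both meta paths would lie higher. The forecaster thought that endo would beat exo in each pairing, because the low-lying orbitals of the nitro group could interact with the developing diene system. The forecaster expected that the barriers would rise from the endo ortho path through the exo ortho path and the endo meta path to the exo meta path.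

The level is ωB97M-V/def2-TZVP//B3LYP-D3(BJ)/def2-SVP in the gas phase, the energies are given in electronic energy and a barrier is counted from the separated molecules, unless something else is named. On the ordering of the four paths, the blind forecast that the barriers would rise in the order the endo ortho path, the exo ortho path, the endo meta path and the exo meta path holds as far as the calculation tells them apart: in rising order of the barrier in electronic energy above the separated molecules at ωB97M-V/def2-TZVP//B3LYP-D3(BJ)/def2-SVP in the gas phase: the exo ortho path, 14.0 kcal/mol, and the endo ortho path, 15.0 kcal/mol, about the same; the endo meta path, 16.2 kcal/mol, and the exo meta path, 16.2 kcal/mol, about the same.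

For the progress of the new bonds, bond orders are Wiberg bond orders in the IAO basis, at B3LYP-D3(BJ)/def2-SVP. Following each path to its saddle point brings lengths of 2.44 Å for C7-C5 and 2.12 Å for C1-C3 at the transition state of the exo meta path. Of the two new bonds, C7-C5 has made 25% of its change in bond order, and C1-C3 has made 42% of its change in bond order. C1-C3 is further along than C7-C5 at the transition state of the exo meta path.

Moving to the other pairing, C1-C5 at the transition state of the endo ortho path, 2.66 Å, is longer than C7-C3, 2.04 Å. Here C7-C3 has made 47% of its change in bond order at the transition state of the endo ortho path, and C1-C5 has made 19% of its change in bond order. C7-C3 is further along than C1-C5 at the transition state of the endo ortho path.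

The exo form of the same pairing has lengths of 2.05 Å for C7-C3 and 2.60 Å for C1-C5 at the transition state of the exo ortho path. At that point C7-C3 has made 46% of its change in bond order, while C1-C5 has made 20% of its change in bond order. At the transition state of the exo ortho path, C7-C3 is further along than C1-C5.

Back in the meta pairing, the endo form has lengths of 2.42 Å for C7-C5 and 2.12 Å for C1-C3 at the transition state of the endo meta path. The optimised structure has C7-C5 has made 25% of its change in bond order, and C1-C3 has made 42% of its change in bond order. C1-C3 is further along than C7-C5 at the transition state of the endo meta path. Across the series, the transition state is early in all four paths.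

Now the gaps between the barriers. Within the ortho pairing, the barrier in electronic energy above the separated molecules at ωB97M-V/def2-TZVP//B3LYP-D3(BJ)/def2-SVP in the gas phase of the exo ortho path and that of the endo ortho path lie 1.0 kcal/mol apart, which counts as about the same. The exo ortho path and the endo ortho path lie too close to name a winner. Across the pairings, the barrier in electronic energy above the separated molecules at ωB97M-V/def2-TZVP//B3LYP-D3(BJ)/def2-SVP in the gas phase of the exo ortho path lies 2.2 kcal/mol below that of the exo meta path. For the remaining path, the barrier in electronic energy above the separated molecules at ωB97M-V/def2-TZVP//B3LYP-D3(BJ)/def2-SVP in the gas phase of the exo ortho path lies 2.2 kcal/mol below that of the endo meta path.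

The products come next. Closing the ring comes to a reaction energy of -50.0 kcal/mol in electronic energy between the separate, relaxed molecules of the two sides at ωB97M-V/def2-TZVP//B3LYP-D3(BJ)/def2-SVP in the gas phase on the exo meta path. Beside it stands a reaction energy of -48.4 kcal/mol in electronic energy between the separate, relaxed molecules of the two sides at ωB97M-V/def2-TZVP//B3LYP-D3(BJ)/def2-SVP in the gas phase on the endo ortho path. Then comes a reaction energy of -49.2 kcal/mol in electronic energy between the separate, relaxed molecules of the two sides at ωB97M-V/def2-TZVP//B3LYP-D3(BJ)/def2-SVP in the gas phase on the exo ortho path. There remains a reaction energy of -49.1 kcal/mol in electronic energy between the separate, relaxed molecules of the two sides at ωB97M-V/def2-TZVP//B3LYP-D3(BJ)/def2-SVP in the gas phase on the endo meta path.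

A second set of barriers stands beside the first. It opens with an 8.8 kcal/mol barrier in electronic energy above the separated molecules at B3LYP-D3(BJ)/def2-SVP in the gas phase on the exo meta path. Then comes a 5.9 kcal/mol barrier in electronic energy above the separated molecules at B3LYP-D3(BJ)/def2-SVP in the gas phase on the endo ortho path. The calculation also gives a 4.9 kcal/mol barrier in electronic energy above the separated molecules at B3LYP-D3(BJ)/def2-SVP in the gas phase on the exo ortho path. The set is complete with a 9.0 kcal/mol barrier in electronic energy above the separated molecules at B3LYP-D3(BJ)/def2-SVP in the gas phase on the endo meta path.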